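`C[C:5]1=[N:3][C:9](C)=[CH:8]CN1`

One bond has to be made in this step and none is broken outright: C5-C8 forms, while three bonds between the reacting atoms change their order. C9-C8 drops to a single bond, C9-N3 rises to a double bond, and C5-N3 drops to a single bond. The reactant `C[C:5]1=[N:3][C:9](C)=[CH:8]CN1` is a six-membered ring in which N3 links C5 and C9, each of these two carbons bears a methyl group, and C8 is joined through a methylene group to the ring nitrogen that carries hydrogen and sits on C5. Joining C5 to C8 across this ring gives the bicyclic product `C[C:5]12NC[CH:8]1[C:9](C)=[N:3]2`, in which C5, N3, C9 and C8 make up a four-membered ring and the new bond is shared with a second four-membered ring built from C5, the nitrogen bearing hydrogen, the methylene carbon and C8. At the saddle point the reacting atoms form a ring of four atoms. The saddle point and the minima on both sides were optimised at B3LYP-D3(BJ)/def2-SVP in the gas phase; the other levels are single points on these structures.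

How high is the barrier of this ring closure, and how does its value depend on the level chosen? One convention comes before the energies: unless something else is named, an energy here is an electronic energy at B3LYP-D3(BJ)/def2-SVP in the gas phase, and a barrier is counted from the minimum at the reactant end of the path. For the closure of C5-C8, with the saddle point and the minima on both sides kept as optimised at B3LYP-D3(BJ)/def2-SVP, the barrier in electronic energy above the minimum at the reactant end of the path in the gas phase comes to 66.7 kcal/mol at B3LYP-D3(BJ)/def2-SVP, 66.7 kcal/mol at B3LYP/def2-SVP, 66.5 kcal/mol at M06-2X/def2-TZVP and 63.3 kcal/mol at ωB97M-V/def2-TZVP.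

What does the product cost relative to the reactant? At the geometry's own level the calculation finds a reaction energy in electronic energy between the minima at the two ends of the path at B3LYP-D3(BJ)/def2-SVP in the gas phase that comes to 47.0 kcal/mol. The same functional taken with its dispersion term removed yields a reaction energy in electronic energy between the minima at the two ends of the path at B3LYP/def2-SVP//B3LYP-D3(BJ)/def2-SVP in the gas phase that comes to 46.8 kcal/mol. The next level returns a reaction energy in electronic energy between the minima at the two ends of the path at M06-2X/def2-TZVP//B3LYP-D3(BJ)/def2-SVP in the gas phase that comes to 43.1 kcal/mol. The remaining level has a reaction energy in electronic energy between the minima at the two ends of the path at ωB97M-V/def2-TZVP//B3LYP-D3(BJ)/def2-SVP in the gas phase that comes to 39.6 kcal/mol.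

What remains is each shift of the barrier against the geometry's own level. As for the dispersion term, at B3LYP-D3(BJ)/def2-SVP, in electronic energy, the D3(BJ) dispersion term moves the barrier, counted from the minimum at the reactant end of the path, by 0.0 kcal/mol, which counts as about the same. Next, going from B3LYP-D3(BJ)/def2-SVP to M06-2X/def2-TZVP//B3LYP-D3(BJ)/def2-SVP, in electronic energy in the gas phase, moves the barrier, counted from the minimum at the reactant end of the path, by 0.2 kcal/mol, which counts as about the same. Finally, going from B3LYP-D3(BJ)/def2-SVP to ωB97M-V/def2-TZVP//B3LYP-D3(BJ)/def2-SVP, in electronic energy in the gas phase, lowers the barrier, counted from the minimum at the reactant end of the path, by 3.4 kcal/mol.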